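Look at the two molecules before you think about any energy. The diene `C/[CH:9]=[CH:8]/[CH:3]=[CH:5]/CO` carries a methyl group on C9 and a hydroxymethyl group on C5, so both ends of its four-carbon chain are substituted. Its partner `FC(F)(F)[CH:2]=[O:1]` is an aldehyde whose carbonyl carbon C2 bears a trifluoromethyl group, with O1 as the carbonyl oxygen.

What has to happen to reach `C[C@H:9]1[CH:8]=[CH:3][C@@H:5](CO)[C@@H:2](C(F)(F)F)[O:1]1`? Two new bonds are needed: C5-C2 forms, and C9-O1 forms. The double bonds C5-C3 and C8-C9 each drop to a single bond, C3-C8 rises to a double bond, and C2-O1 drops to a single bond. The product as drawn is a six-membered ring that holds one oxygen. At the saddle point the reacting atoms form a ring of six atoms, and the approach is endo.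

The saddle point and the minima on both sides were optimised at B3LYP-D3(BJ)/def2-SVP in the gas phase. The other levels are single points on those structures.

Now you can put the questions. How high is the barrier at the level of the geometries? What do the other levels give for it, and for the reaction energy? Which way, and by how much, does each differ from the starting value?

One convention comes before any value: unless something else is named, an energy here is an electronic energy at B3LYP-D3(BJ)/def2-SVP in the gas phase, and a barrier is counted from the separated molecules.

Take the barriers to begin with: keeping the structures of the saddle point and of the minima on both sides as B3LYP-D3(BJ)/def2-SVP gave them, the barrier in electronic energy above the separated molecules in the gas phase is 5.6 kcal/mol at B3LYP-D3(BJ)/def2-SVP, 5.4 kcal/mol at B3LYP-D3(BJ)/6-31G(d) and 9.2 kcal/mol at ωB97X-D/def2-SVP.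

And the reaction energies? For the level of the geometries the calculation finds a reaction energy of -37.4 kcal/mol in electronic energy between the separate, relaxed molecules of the two sides at B3LYP-D3(BJ)/def2-SVP in the gas phase. With the other basis set you get a reaction energy of -36.9 kcal/mol in electronic energy between the separate, relaxed molecules of the two sides at B3LYP-D3(BJ)/6-31G(d)//B3LYP-D3(BJ)/def2-SVP in the gas phase. The remaining level yields a reaction energy of -43.0 kcal/mol in electronic energy between the separate, relaxed molecules of the two sides at ωB97X-D/def2-SVP//B3LYP-D3(BJ)/def2-SVP in the gas phase.

Now the shifts of the barrier, in the same order of levels. For the first, in electronic energy in the gas phase, the change from B3LYP-D3(BJ)/def2-SVP to B3LYP-D3(BJ)/6-31G(d)//B3LYP-D3(BJ)/def2-SVP moves the barrier, counted from the separated molecules, by 0.2 kcal/mol, which counts as about the same. For the second, in electronic energy in the gas phase, the change from B3LYP-D3(BJ)/def2-SVP to ωB97X-D/def2-SVP//B3LYP-D3(BJ)/def2-SVP raises the barrier, counted from the separated molecules, by 3.6 kcal/mol.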